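`C1CC1[CH2:8][OH:5].C[C:3](CF)=[O:7]`

Question: what is the barrier of this step, and how does its value depend on the starting point of the count and on the level of theory?

C8 carries the cyclopropyl ring, the hydroxyl oxygen O5 and H8, while C3 carries a methyl group, a fluoromethyl group and the carbonyl oxygen O7. The reaction as drawn is `C1CC1[CH2:8][OH:5].C[C:3](CF)=[O:7]>>C1CC1[CH:8]=[O:5].C[C@@H:3](CF)[OH:7]`. The step drawn here, read from left to right, is an uncatalysed transfer of two hydrogens from an alcohol to a carbonyl group. Two bonds break, H8-C8 and O5-H5, and two form, H8-C3 and H5-O7. C8-O5 rises to a double bond and C3-O7 drops to a single bond.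

From the structures one would expect the missing metal to count against the step, since nothing would organise the ring or polarise the carbonyl. Charge separation at the two oxygens should find poor stabilisation. The fluoromethyl group should make C3 a better hydride acceptor, and the cyclopropyl ring should ease the departure of the hydride from C8. The forecaster reasoned that a ketone would normally be favoured over an aldehyde because it has two alkyl groups against one. The fluoromethyl group should destabilise the ketone, and the cyclopropyl group should stabilise the aldehyde. The forecaster concluded that these effects would nearly cancel that preference and leave the step marginally uphill.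

Now the energies. What follows is electronic energy at ωB97M-V/def2-TZVP on geometries from B3LYP-D3(BJ)/def2-SVP in the gas phase, with each barrier counted from the separated molecules, wherever nothing else is named. For this saddle point the calculation finds a 28.6 kcal/mol barrier at ωB97M-V/def2-TZVP//B3LYP-D3(BJ)/def2-SVP in the gas phase, in electronic energy, above the separated molecules. Concerning the height of the saddle point, the blind forecast of 38.0 kcal/mol for the barrier in electronic energy above the separated molecules at ωB97M-V/def2-TZVP//B3LYP-D3(BJ)/def2-SVP in the gas phase turned out 9.4 kcal/mol too high.

The count can also start where the two molecules have already met, and the same saddle point then shows a 34.5 kcal/mol barrier at ωB97M-V/def2-TZVP//B3LYP-D3(BJ)/def2-SVP in the gas phase, in electronic energy, above the complex of the two partners.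

The next question is the level of theory. One set of structures, the saddle point and the minima on both sides as optimised at B3LYP-D3(BJ)/def2-SVP, gives a barrier in electronic energy above the separated molecules in the gas phase of 19.2 kcal/mol at B3LYP-D3(BJ)/def2-SVP, 22.4 kcal/mol at B3LYP-D3(BJ)/6-31G(d), 27.5 kcal/mol at M06-2X/6-311+G(d,p), 21.5 kcal/mol at PBE0-D3(BJ)/def2-TZVP and 28.6 kcal/mol at ωB97M-V/def2-TZVP. With the structures held fixed, in electronic energy in the gas phase, the change from B3LYP-D3(BJ)/def2-SVP to B3LYP-D3(BJ)/6-31G(d)//B3LYP-D3(BJ)/def2-SVP raises the barrier, counted from the separated molecules, by 3.2 kcal/mol. Likewise, in electronic energy in the gas phase, the change from B3LYP-D3(BJ)/def2-SVP to M06-2X/6-311+G(d,p)//B3LYP-D3(BJ)/def2-SVP raises the barrier, counted from the separated molecules, by 8.3 kcal/mol. In the same way, in electronic energy in the gas phase, the change from B3LYP-D3(BJ)/def2-SVP to PBE0-D3(BJ)/def2-TZVP//B3LYP-D3(BJ)/def2-SVP raises the barrier, counted from the separated molecules, by 2.3 kcal/mol.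

What remains is where the step leads. The path ends on a -2.5 kcal/mol reaction energy at ωB97M-V/def2-TZVP//B3LYP-D3(BJ)/def2-SVP in the gas phase, in electronic energy, between the minima at the two ends of the path. Beside it stands a -2.9 kcal/mol reaction energy at B3LYP-D3(BJ)/def2-SVP in the gas phase, in electronic energy, between the minima at the two ends of the path. The calculation also reports a -2.2 kcal/mol reaction energy at ωB97M-V/def2-TZVP//B3LYP-D3(BJ)/def2-SVP in the gas phase, in electronic energy, between the separate, relaxed molecules of the two sides. The blind forecast of 2.0 kcal/mol for the reaction energy in electronic energy between the separate, relaxed molecules of the two sides at ωB97M-V/def2-TZVP//B3LYP-D3(BJ)/def2-SVP in the gas phase turned out 4.2 kcal/mol too high.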